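`[CH:2]#[N+:1][NH-:3].CC(C)(C)[CH:6]=[CH2:7]`

On seeing the two structures, the forecaster thought of a cycloaddition in which a three-atom unit adds across a double bond. It reasoned that the step should be strongly exothermic, and that its transition state would therefore sit early, with both new bonds still long. The forecaster judged the three-atom component to be small and highly reactive, and it expected a low intrinsic barrier with a simple alkyl-substituted alkene. The forecaster argued that the tert-butyl group would hamper the approach at C6, the very carbon that has to meet C2. It thought as well that the largest frontier coefficient of the alkene should lie on C7, so that the orbital pairing in this orientation would be less than ideal and the barrier would be pushed up somewhat. For the geometry, the forecaster assumed that the carbon-carbon bond would normally run a little ahead of the nitrogen-carbon bond. It expected the pressure at C6 to even this out, leaving C2-C6 only slightly the shorter of the two.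

Now let us put the names on the board: partner A is `[CH:2]#[N+:1][NH-:3]`, which bears N1, C2 and N3, and partner B is `[CH2:7]=[CH:6]C(C)(C)C`, which bears C6 and C7. The whole reaction, drawn with labels, is `[CH:2]#[N+:1][NH-:3].CC(C)(C)[CH:6]=[CH2:7]>>CC(C)(C)[C@H:6]1[CH:2]=[N:1][NH:3][CH2:7]1`. Reading the drawing, C2-C6 forms and N3-C7 forms, so a ring closes, and the drawn product `CC(C)(C)[C@H:6]1[CH:2]=[N:1][NH:3][CH2:7]1` carries the tert-butyl group on C6. At the saddle point the reacting atoms form a ring of five atoms, and the optimised structure there has a single imaginary frequency of 360i cm-1. As for the course of the path, the path runs in one stage.

We start with the geometry. At the carbon end, the saddle point shows a C2-C6 distance of 2.33 Å at the transition state. The forecast of 2.28 Å for C2-C6 came out 0.05 Å too short, which counts as a hit. At the nitrogen end we find an N3-C7 distance of 2.40 Å. On that second distance, the forecast of 2.33 Å for N3-C7 came out 0.07 Å too short, which counts as a hit. For scale, the finished ring has a C2-C6 distance of 1.52 Å at the product end of the path and an N3-C7 distance of 1.47 Å.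

How far have the bonds come? One convention before we go on: by bond order is meant the Wiberg bond order in the IAO basis, by charge the IAO charge, at B3LYP-D3(BJ)/def2-SVP. Then the bond order of C2-C6 at the transition state, 0.26, and that of N3-C7, 0.23, are about the same. Expressed as progress, on average the two forming bonds stand at 25% of their change in bond order at the transition state. Where the saddle point lies along the path is the next question: the blind forecast that the transition state would be early holds: this is an early transition state.

What does it cost each partner to reach that geometry? We need energies now, so we fix the convention: energies are given in electronic energy at ωB97M-V/def2-TZVP//B3LYP-D3(BJ)/def2-SVP in the gas phase, unless something else is named, and a barrier is counted from the complex of the two partners. In the calculation, the electronic distortion energy of partner A at B3LYP-D3(BJ)/def2-SVP in the gas phase, 11.5 kcal/mol, is larger than that of partner B, 5.5 kcal/mol. Set against that cost stands an electronic interaction energy of -11.1 kcal/mol between the two distorted partners at the transition state at B3LYP-D3(BJ)/def2-SVP in the gas phase. The frontier orbitals can go on the board as well: the gap from the HOMO of partner B to the LUMO of partner A at B3LYP-D3(BJ)/def2-SVP, 6.4 eV, is smaller than the gap from the HOMO of partner A to the LUMO of partner B at B3LYP-D3(BJ)/def2-SVP, 6.9 eV.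

The end of the path comes with a reaction energy of -62.9 kcal/mol in electronic energy between the minima at the two ends of the path at ωB97M-V/def2-TZVP//B3LYP-D3(BJ)/def2-SVP in the gas phase. That leaves the height of the saddle point, for which the computed value is a barrier in electronic energy above the complex of the two partners at ωB97M-V/def2-TZVP//B3LYP-D3(BJ)/def2-SVP in the gas phase that comes to 13.3 kcal/mol. The blind forecast of 13.0 kcal/mol for the barrier in electronic energy above the complex of the two partners at ωB97M-V/def2-TZVP//B3LYP-D3(BJ)/def2-SVP in the gas phase came out 0.3 kcal/mol too low, which counts as a hit.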